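`N/[CH:9]=[C:4](\N)C[CH:7]=[O:5]`

An amino group sits on each end of the carbon-carbon double bond of the reactant, and a methylene carbon links C4 to the aldehyde carbon C7: `N/[CH:9]=[C:4](\N)C[CH:7]=[O:5]>>N[C@@H:9]1[O:5][C@H:7]2C[C@:4]21N`. The steps of one class all share one pattern of changing bonds between the same elements; in this step a carbon-carbon bond forms, a carbon-oxygen bond forms, a carbon-carbon double bond becomes a single bond and a carbon-oxygen double bond becomes a single bond; the members are steps that start from one molecule, taken from a public data set and computed anew. The sorting looks at the changing bonds and at which of them share an atom, at nothing beyond in the molecule; the members hold up to 9 non-hydrogen atoms. The reactant is an open-chain diaminoalkene that also carries an aldehyde group. C9 bears one amino group and one hydrogen, C4 bears the other amino group and the methylene carbon, and C7 bears one hydrogen and the doubly bonded O5. Two bonds form within this one molecule: C4-C7 joins the alkene carbon on the chain to the aldehyde carbon, and C9-O5 joins the terminal alkene carbon to the aldehyde oxygen. C4-C9 drops to a single bond, and C7-O5 drops to a single bond. At the saddle point, the reacting atoms C4, C9, O5 and C7 form a ring of four atoms. The product is a bicyclic ether, in which a four-membered ring containing O5 and a three-membered ring containing the methylene carbon share the new C4-C7 bond. C9 now bears O5, C4, an amino group and a hydrogen; C4 bears three carbons and an amino group; C7 bears O5, two carbons and a hydrogen. On geometries from B3LYP-D3(BJ)/def2-SVP throughout: electronic energies in the gas phase, with barriers from the minimum at the reactant end of the path. This step's barrier reads 53.6 kcal/mol at M06-2X/def2-TZVP and 53.2 kcal/mol at ωB97M-V/def2-TZVP, a move by -0.4 kcal/mol. Its class, 118 steps computed alike, has a median of -1.8 kcal/mol for that change, with eight of ten from -2.7 kcal/mol to -0.7 kcal/mol: this step lies over the upper end of that span. The barrier at M06-2X/def2-TZVP with the class's median added came within 1.1 kcal/mol of the barrier at ωB97M-V/def2-TZVP in eight of ten or more of these steps: allow for as much on a next step of the class. Left as it stands, this step's 53.6 kcal/mol at M06-2X/def2-TZVP lies 0.4 kcal/mol from its barrier at ωB97M-V/def2-TZVP; the class's median added gives a sum of 51.8 kcal/mol, 1.4 kcal/mol away: outside the allowance; on this step the median added makes the miss larger, not smaller. This step is one of the 118 steps counted.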